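`C[N+:9](C)([O-:6])[CH2:3][C:2]#[C:5]c1ccccc1`

Two methyl groups sit on N9 and a phenyl ring sits on C5 in the step drawn as `C[N+:9](C)([O-:6])[CH2:3][C:2]#[C:5]c1ccccc1>>C[N:9](C)[O:6][C:5](c1ccccc1)=[C:2]=[CH2:3]`. As drawn, from left to right, this step is a [2,3] shift of propargylamine N-oxides to O-allenyl hydroxylamines. The reactant, `C[N+:9](C)([O-:6])[CH2:3][C:2]#[C:5]c1ccccc1`, is an amine oxide in which N9 carries a formal positive charge and O6 a formal negative charge. A methylene carbon, C3, joins N9 to the alkyne, whose triple bond is C5-C2. The product, `[CH2:3]=[C:2]=[C:5]([O:6][N:9](C)C)c1ccccc1`, is an allene with C3 as its terminal methylene carbon, C2 as its central carbon and C5 as the carbon that bears the phenyl ring; O6 is the oxygen substituent on that allene, and N9 and O6 are formally neutral. Two bonds differ in the drawing by being present on one side alone. C5-O6 is the new bond, between the oxygen and the phenyl-bearing alkyne carbon. C3-N9 breaks, which detaches the nitrogen from the methylene carbon. C2-C3, a single bond in the reactant, rises to a double bond. C5-C2 is a double bond in the product. The five atoms O6, N9, C3, C2 and C5 form an open chain in the reactant, with O6 and C5 at its two ends, and the new bond joins those ends. In the product the chain runs N9, O6, C5, C2, C3. Everything here is at B3LYP-D3(BJ)/def2-SVP in the gas phase, the geometries and harmonic frequencies too; the class is one in which one molecule becomes another; both reaction energies are taken between the reactant and the product, each at its lowest located minimum, the reactant side's energy being taken off the product side's; each species counts as an ideal gas at 1 atm, 298.15 K; what is called the entropy term is minus the temperature times the change of entropy: plus where entropy is lost, minus where it is gained. The electronic reaction energy of this step, -18.9 kcal/mol, becomes -20.5 kcal/mol in free energy: the correction amounts to -1.6 kcal/mol. The entropy term alone comes to -0.5 kcal/mol: as many molecules leave as entered, and what changes is mostly vibration; beside the entropy term stands -1.1 kcal/mol of zero-point energy and thermal enthalpy. For the 17,607 computed steps of whatever class in which one molecule becomes another, the largest with 26 non-hydrogen atoms, +0.1 kcal/mol is the median correction, and from -1.6 kcal/mol to +3.1 kcal/mol lie four in five; where no class is known, the rule by the count of molecules adds nothing to the electronic reaction energy; keep a margin of 3.0 kcal/mol. Taken by itself, this class has 36 counted steps with a median correction of -1.8 kcal/mol, and -2.7 kcal/mol to -1.6 kcal/mol holds four in five; this step's own correction lies at the upper end of that range. The reaction energy in free energy of a further step of this class is estimated as its electronic reaction energy less 1.8 kcal/mol, the margin being 0.9 kcal/mol, and at least four in five of the counted corrections lie that near the median; the two margins come from how far the corrections scatter; the error of the level itself is in neither. On this step the rule by the count of molecules adds nothing: -18.9 kcal/mol against -20.5 kcal/mol computed, 1.6 kcal/mol apart, inside the count's margin of 3.0 kcal/mol. With the class's median instead, -18.9 kcal/mol less 1.8 kcal/mol makes -20.7 kcal/mol, 0.2 kcal/mol away from the computed -20.5 kcal/mol, inside the class's margin of 0.9 kcal/mol; here the class's rule comes nearer. This step's electronic reaction energy is better taken from ωB97M-V/def2-TZVP, which on the same geometries gives -12.8 kcal/mol.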